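`O=[S:5]1(=O)[CH2:8][CH:9]=[CH:4][C@@H:6]1c1cccc(F)c1>>O=[S:5]=O.Fc1cccc(/[CH:6]=[CH:4]\[CH:9]=[CH2:8])c1`

`O=[S:5]1(=O)[CH2:8][CH:9]=[CH:4][C@@H:6]1C1CCCC1>>O=[S:5]=O.C1CCC(/[CH:6]=[CH:4]\[CH:9]=[CH2:8])C1`

Taken from left to right as drawn, each of the two reactions is a cheletropic loss of sulfur dioxide from a 3-sulfolene to a diene.

The 3-fluorophenyl member and the cyclopentyl member start from the same kind of ring: five atoms around, four carbons and one sulfur, with two oxygens on the sulfur. On the left-hand side of each reaction stands that ring molecule alone, with one substituent on a ring carbon. On the right-hand side stand two molecules: sulfur dioxide, the same for both members, and an open-chain diene. The sulfur is S5, and the four carbons of the diene chain are C8, C9, C4 and C6, in that order. For both members, C8-S5 and C6-S5 break, and the ring is gone. C8-C9 rises to a double bond, and C4-C6 rises to a double bond. C9-C4 drops to a single bond. The one group that is changed is the substituent: a 3-fluorophenyl group in the 3-fluorophenyl member, a cyclopentyl group in the cyclopentyl member. On the left-hand side it stands on C6, the ring carbon bonded to S5, directly on an atom whose bonds change. On the right-hand side it stands on C6 again, now the end carbon of the diene.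

Both reaction energies are defined alike: the difference between the separate, relaxed molecules of the two sides, with the left-hand side subtracted; reactants and products keep the structures optimised at B3LYP-D3(BJ)/def2-SVP, at whichever level their energy is computed; two reaction energies within 1.0 kcal/mol of each other are too close to call; otherwise the more negative one is named as the lower; the four reaction energies are electronic energies, computed for the gas phase.

At B3LYP/def2-SVP the 3-fluorophenyl member shows a reaction energy of -2.4 kcal/mol, the cyclopentyl member one of -0.1 kcal/mol, so that the 3-fluorophenyl member lies 2.3 kcal/mol lower.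

At B3LYP-D3(BJ)/def2-SVP the reaction energy of the 3-fluorophenyl member is 6.3 kcal/mol and that of the cyclopentyl member 10.5 kcal/mol; the difference comes to 4.2 kcal/mol, and the lower value belongs to the 3-fluorophenyl member.

On paper, the cyclopentyl member's reaction forwards and the 3-fluorophenyl member's backwards add up to an exchange, whose energy is the cyclopentyl member's reaction energy less the 3-fluorophenyl member's.

The 3-fluorophenyl member's reaction energy shifts by +8.7 kcal/mol between B3LYP/def2-SVP and B3LYP-D3(BJ)/def2-SVP; the cyclopentyl member's shifts by +10.6 kcal/mol; the difference reads +2.3 kcal/mol at B3LYP/def2-SVP and +4.2 kcal/mol at B3LYP-D3(BJ)/def2-SVP and so changes by 1.9 kcal/mol.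

Within the class (438 counted pairs from 294 reactions), the median shift of a reaction energy is 7.8 kcal/mol in size, the median change of a difference 0.4 kcal/mol; eight in ten differences change by 1.1 kcal/mol or less; ranking is possible at B3LYP/def2-SVP for 334 pairs: at B3LYP-D3(BJ)/def2-SVP the ranking comes out the same in 312, opposite in none, too close to call in 22; this pair is one of the pairs counted for the class.

In the case of one more pair from this class, the difference at B3LYP/def2-SVP serves as the estimate at B3LYP-D3(BJ)/def2-SVP, to within 1.1 kcal/mol eight times out of ten; in 312 of the 334 ranked pairs the lower member stays the same; one reaction energy alone shifts by 7.8 kcal/mol in the median, at least double the 0.4 kcal/mol of a difference; what is measured is the change of level, not the error of either level.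

In this pair the difference changes by 1.9 kcal/mol, outside the rule's 1.1 kcal/mol; the ranking is the same both times: the 3-fluorophenyl member lies lower at B3LYP/def2-SVP and at B3LYP-D3(BJ)/def2-SVP.

How often such an estimate holds was counted on some computed cases of the class; for further cases it may hold less often.

With the geometries unchanged, a better level, ωB97M-V/def2-TZVP, gives reaction energies of +15.9 kcal/mol for the 3-fluorophenyl member and +17.8 kcal/mol for the cyclopentyl member.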